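The question is which bonds are made and broken between the labelled atoms in `FC(F)[c:2]1nc[cH:6][n:1][n:9]1.O=[N+]([O-])c1cccc([C:4]#[CH:5])c1>>O=[N+]([O-])c1cccc(-[c:4]2[c:2](C(F)F)nc[cH:6][cH:5]2)c1.[N:1]#[N:9]`, and where this step stands in its class. In the ring with three nitrogens, a difluoromethyl group sits on C2 and a hydrogen on C6; in the alkyne, a nitrophenyl ring sits on C4 and a hydrogen on C5. C2 has N9 as one ring neighbour and an unlabelled ring nitrogen as the other, while C6 has N1 on one side and an unlabelled ring carbon bearing a hydrogen on the other.

The step drawn here, read from left to right, is a Diels-Alder reaction of a triazine or pyridazine with an alkyne in which dinitrogen leaves in the same kinetic step. From the saddle point the path followed at this level leads down to the aromatic ring and dinitrogen and passes the bicyclic adduct's geometry without stopping at a minimum.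

One reactant, `FC(F)[c:2]1nc[cH:6][n:1][n:9]1`, is a six-membered ring of three nitrogens and three carbons, with N9 and N1 bonded to each other. The other reactant, `[CH:5]#[C:4]c1cccc([N+](=O)[O-])c1`, is a terminal alkyne on a benzene ring, and that ring carries a nitro group meta to the alkyne. On the product side stand `O=[N+]([O-])c1cccc(-[c:4]2[cH:5][cH:6]cn[c:2]2C(F)F)c1` and `[N:1]#[N:9]`. Two carbon-carbon bonds are new: C2-C4 forms, and C6-C5 forms. Two carbon-nitrogen bonds are gone: C2-N9 breaks, and N1-C6 breaks. N1 and N9 leave as dinitrogen, a molecule of two nitrogens joined by a triple bond. The new six-membered ring has the unlabelled nitrogen as its one nitrogen, and its atoms run C2, C4, C5, C6, the unlabelled carbon, that nitrogen. C4 and C5, triple-bonded in the alkyne, are neighbours in this ring. The nitrophenyl ring on C4 stands next to the difluoromethyl group on C2.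

Both levels are run on one set of geometries, from B3LYP-D3(BJ)/def2-SVP; all energies are electronic energies in the gas phase; a reaction energy is the difference between the separate, relaxed molecules of the two sides. From B3LYP/def2-SVP to B3LYP-D3(BJ)/def2-SVP this step's reaction energy goes from -95.8 kcal/mol to -100.9 kcal/mol; the shift is -5.1 kcal/mol. Among the 156 steps counted for this class, the same change of level shifts the reaction energy by -3.9 kcal/mol in the median, by -5.6 kcal/mol to -2.8 kcal/mol in eight of ten; this step is among those counted and lies inside that span. As to a further step of the class, its reaction energy at B3LYP/def2-SVP less 3.9 kcal/mol stands for the one at B3LYP-D3(BJ)/def2-SVP, with a margin of 1.7 kcal/mol, as far as that span reaches from the median; such a margin covers the move from one level to the other and says nothing of the error left at the second. This step by the rule: -95.8 kcal/mol less 3.9 kcal/mol comes to -99.7 kcal/mol; at B3LYP-D3(BJ)/def2-SVP the calculation gives -100.9 kcal/mol; the two values lie 1.2 kcal/mol apart, inside the margin.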